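Question: for the step `O=[CH:9][NH:6][CH:2]=[CH2:8]>>[H]/[N:6]=[CH:2]\[CH2:8][CH:9]=O`, how high is the barrier, how long are the two partial bonds at the saddle point, and where between the two sides does the saddle point stand?

The forecaster thought at once of a shift of the formyl group from nitrogen to carbon over a three-atom frame. As drawn, the reactant `O=[CH:9][NH:6][CH:2]=[CH2:8]` holds C9 on N6, and the product `[H]/[N:6]=[CH:2]\[CH2:8][CH:9]=O` holds C9 on C8. C9-C8 forms and N6-C9 breaks. N6-C2 rises to a double bond, and C2-C8 drops to a single bond. The reacting atoms N6, C2, C8 and C9 make a ring of four atoms at the transition state.

The forecaster reasoned that the nitrogen lone pair of the reactant is shared with both the formyl carbonyl and the vinyl group, and that the product gives this sharing up. It reasoned that a four-centre migration of this kind has no good orbital arrangement in so small a ring. The forecaster pictured C9 held between N6 and C8 and partly bonded to both. It argued that the formyl group carries no substituent that could steady a positive charge growing on C9, and that the lone pair on nitrogen would help the departing side only in part. The barrier should therefore be very high, in the forecaster's view, and should exceed what the product alone costs. The forecaster judged the bridging arrangement to be symmetric in character, so it expected both partial bonds to be long. It expected the breaking bond to nitrogen to be the shorter of the two. The transition state was expected to be central.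

Now the calculation, geometry before energy. At the saddle point the calculation gives 1.93 Å for C9-C8 and 1.65 Å for N6-C9 at the transition state. For what follows, charges are IAO charges and bond orders are Wiberg bond orders in the IAO basis, at B3LYP-D3(BJ)/def2-SVP on the data set's geometries. The calculation gives a C9-C8 bond order of 0.55 at the transition state and an N6-C9 bond order of 0.68. The two bonds of the frame show an N6-C2 bond order of 1.64 and a C2-C8 bond order of 1.23. On how far each partial bond has come: C9-C8 stands at 54% of its change in bond order, and N6-C9 stands at 42% of its change in bond order. On their mean: the two forming and breaking bonds have made 48% of their change in bond order on average. The charges come out as 0.27 e on C9, -0.28 e on N6 and -0.42 e on C8.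

The energies need a convention: unless something else is named, an energy here is an electronic energy at B3LYP-D3/TZVP in the gas phase, and a barrier is counted from the reactant as the data set optimised it on its own. The energies are the RGD1 data set's own, at B3LYP-D3/TZVP; the set assigned the saddle point to this reaction with a trained classifier and reports no path followed from it at a DFT level; bond orders and charges are ours, at B3LYP-D3(BJ)/def2-SVP on the data set's geometries. For the step as written the calculation gives a 57.4 kcal/mol barrier in electronic energy at B3LYP-D3/TZVP in the gas phase (above the reactant as the data set optimised it on its own). Between the two sides it gives a reaction energy of 16.0 kcal/mol in electronic energy at B3LYP-D3/TZVP in the gas phase (between the molecules of the two sides, each as the data set optimised it on its own). For the back reaction it gives a reverse barrier of 41.4 kcal/mol in electronic energy at B3LYP-D3/TZVP in the gas phase (above the product as the data set optimised it on its own).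

The verdicts, item by item. On the barrier: the blind forecast of 48.0 kcal/mol for the barrier in electronic energy at B3LYP-D3/TZVP in the gas phase (above the reactant as the data set optimised it on its own) came out 9.4 kcal/mol too low. On the forming bond: the blind forecast of 2.10 Å for C9-C8 at the transition state came out 0.17 Å too long. On the breaking bond: the forecast of 1.95 Å for N6-C9 came out 0.30 Å too long. On the place of the saddle point: the blind forecast that the transition state would be central holds: the saddle point is central.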